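A: Begin with what the forecaster could see. It had the drawn ester `COC(=O)C(C)C#N`, the two fragments `CC=C=O` and `COC#N`, the bonds that change, and the method and medium. It had no energy, no length and no bond order.

B: Read the structures for me, then.

A: In `C[O:7][C:8](=O)[CH:3](C)[C:5]#N` the methoxy oxygen O7 is bonded to the carbonyl carbon C8. C8 is bonded to C3, and C3 bears a methyl group and the cyano carbon C5. O7-C5 forms, C3-C5 breaks, and C8-O7 breaks. C3, C5, O7 and C8 are the reacting atoms, a ring of four.

B: How did the forecaster reason toward a barrier?

A: The forecaster reasoned that a four-centred arrangement would give poor orbital overlap. It thought that both fragments should be costly to make from a saturated ester. The forecaster argued that the methyl group on C3 and the lone pairs nearby could soften this somewhat. It expected the cleavage of a carbon-carbon single bond to a cyano carbon to be the expensive part.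

B: And where on the path did it place the saddle point?

A: The forecaster assumed that an energy-consuming step should have a transition state that looks like the products. It therefore expected a late one.

B: What about the two breaking bonds?

A: C3-C5 should be well stretched there, in the forecaster's view. The forecaster pictured C8-O7 as polar and helped by the carbonyl oxygen, and it expected that bond to be the less extended of the two.

B: Then to the calculation, geometry before energy. How long is the carbon-carbon bond?

A: The optimised reactant has C3-C5 measuring 1.47 Å at the reactant end of the path, and the saddle point has C3-C5 measuring 1.59 Å at the transition state. For this bond, the forecast of 2.10 Å for C3-C5 is 0.51 Å longer than the calculated value.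

B: And the ester carbon-oxygen bond?

A: Here the computed geometries show C8-O7 measuring 1.33 Å at the reactant end of the path and C8-O7 measuring 2.01 Å at the transition state. The forecast of 1.85 Å for C8-O7 is 0.16 Å shorter than the calculated value.

B: The new bond from O7 to C5?

A: The saddle point shows O7-C5 measuring 1.51 Å, against O7-C5 measuring 1.28 Å at the product end of the path.

B: How far have the bonds come in bond order?

A: A convention for that: charges are IAO charges and bond orders are Wiberg bond orders in the IAO basis. In the calculation, C3-C5 stands at 25% of its change in bond order at the transition state, and C8-O7 stands at 74% of its change in bond order. For the forming bond, O7-C5 stands at 60% of its change in bond order. Also, on average the three forming and breaking bonds stand at 53% of their change in bond order.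

B: Where does that put the saddle point?

A: On its position, the blind forecast that the transition state would be late does not hold: this is a central transition state.

B: Which motion carries the molecule over it?

A: The structure has a single imaginary frequency of 442i cm-1, and of the stretching of the three forming and breaking bonds in the imaginary mode, C8-O7 makes up 55%.

B: Now the height. From where is it counted?

A: The convention is this: what follows is electronic energy at B3LYP-D3(BJ)/def2-SVP in the gas phase wherever nothing else is named, with each barrier counted from the minimum at the reactant end of the path. The calculation finds a barrier in electronic energy above the minimum at the reactant end of the path at B3LYP-D3(BJ)/def2-SVP in the gas phase that comes to 82.8 kcal/mol.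

B: How does the figure from the structures alone stand against that?

A: Regarding the height, the blind forecast of 58.0 kcal/mol for the barrier in electronic energy above the minimum at the reactant end of the path at B3LYP-D3(BJ)/def2-SVP in the gas phase lies 24.8 kcal/mol under the calculated value.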